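Which quantity changes from member to member along with the barrier, when one group on the ring is swapped and the reaction itself stays put?

Start with the methoxy member as drawn: `COc1c[nH:7][c:3](=[O:2])cn1.[OH2:5]>>COc1c[n:7][c:3]([OH:2])cn1.[OH2:5]`. The ring is six-membered and holds two nitrogens. One water molecule takes part, and one water molecule comes out again, though the hydrogens have traded places. Four bonds change as drawn, in all five members. H7-O5 and O2-H5 form; H7-N7 and O5-H5 break. Water hands H5 to O2 and takes H7 from N7. C3-O2 drops to a single bond, and the ring ends up as `COc1c[n:7][c:3]([OH:2])cn1`, with a hydroxy group on C3 and a bare N7.

What differs is one group. The other four reactants are `[O:2]=[c:3]1cnc(Cl)c[nH:7]1`, `[O:2]=[c:3]1cnc(C(F)(F)F)c[nH:7]1`, `CC(C)(C)c1c[nH:7][c:3](=[O:2])cn1` and `COC(=O)c1c[nH:7][c:3](=[O:2])cn1`. In each, the group stands on the ring carbon across from C3. One ring carbon with its hydrogen lies between that carbon and N7, and its other neighbour is the second ring nitrogen. None of the four drawn bonds touches it. Sorting by the atom that ties the group to the ring: the methoxy group goes through oxygen, the chloro group is a lone halogen, and the trifluoromethyl, tert-butyl and methoxycarbonyl groups all go through carbon. Only the methoxycarbonyl group brings a second carbonyl of its own.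

So, two open things for these notes: how high is each barrier, and what changes with it?

First the heights. Convention, once: here the level is ωB97M-V/def2-TZVP//B3LYP-D3(BJ)/ma-def2-SVP (with p functions on hydrogen) in a conductor-like polarizable continuum model of water, energies are told in electronic energy and a barrier is measured from the separated molecules, save where something else is named; the geometries were optimised in that medium too. In the calculation, the barrier in electronic energy above the separated molecules at ωB97M-V/def2-TZVP//B3LYP-D3(BJ)/ma-def2-SVP (with p functions on hydrogen) in a conductor-like polarizable continuum model of water for the methoxy member, 8.6 kcal/mol, and that for the chloro member, 9.6 kcal/mol, are about the same. Among the groups tied through carbon, the computed climb includes a 10.5 kcal/mol barrier in electronic energy above the separated molecules at ωB97M-V/def2-TZVP//B3LYP-D3(BJ)/ma-def2-SVP (with p functions on hydrogen) in a conductor-like polarizable continuum model of water for the trifluoromethyl member. The other two of that group go side by side: the barrier in electronic energy above the separated molecules at ωB97M-V/def2-TZVP//B3LYP-D3(BJ)/ma-def2-SVP (with p functions on hydrogen) in a conductor-like polarizable continuum model of water for the methoxycarbonyl member, 10.8 kcal/mol, is lower than that for the tert-butyl member, 12.4 kcal/mol. The spread comes to a range of 3.8 kcal/mol between the lowest and the highest value of the barrier in electronic energy above the separated molecules at ωB97M-V/def2-TZVP//B3LYP-D3(BJ)/ma-def2-SVP (with p functions on hydrogen) in a conductor-like polarizable continuum model of water in the series.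

Now the transition state itself. Terms, for later reference: by bond order is meant the Wiberg bond order in the IAO basis, by charge the IAO charge, at B3LYP-D3(BJ)/ma-def2-SVP (with p functions on hydrogen). Where on the path does it lie? The transition state is central in all five members. How far have the two bonds at H5 come? In rising order of the share of its change in bond order that O2-H5 has made at the transition state: the chloro member, 34%, and the trifluoromethyl member, 34%, and the methoxycarbonyl member, 35%, about the same; the methoxy member, 44%, and the tert-butyl member, 45%, about the same. On the side of O5-H5, in rising order of the share of its change in bond order that O5-H5 has made at the transition state: the chloro member, 34%, and the trifluoromethyl member, 34%, and the methoxycarbonyl member, 35%, about the same; the methoxy member, 42%, and the tert-butyl member, 44%, about the same. The chloro member lets me put the bonds at H7 next to those at H5. H7-N7 is further along than O2-H5 at the transition state of the chloro member, and O2-H5 and O5-H5 are about equally far along at the transition state of the chloro member. In figures for that member, H7-N7 has covered 59% of the way to its product bond order at the transition state of the chloro member, and H7-O5 has covered 60% of the way to its product bond order.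

Next, a plain geometric quantity. H7-N7 is the bond that breaks at the ring nitrogen. The optimised structures show H7-N7 measuring 1.32 Å at the transition state of the methoxy member and H7-N7 measuring 1.34 Å at the transition state of the tert-butyl member. The calculation has H7-N7 measuring 1.41 Å at the transition state of the chloro member, H7-N7 measuring 1.44 Å at the transition state of the trifluoromethyl member and H7-N7 measuring 1.45 Å at the transition state of the methoxycarbonyl member.

Does the H7-N7 distance at the transition state go along with the barrier?

Among the five members, in three of the six pairs that differ in both, the lower barrier in electronic energy above the separated molecules at ωB97M-V/def2-TZVP//B3LYP-D3(BJ)/ma-def2-SVP (with p functions on hydrogen) in a conductor-like polarizable continuum model of water goes with the shorter H7-N7 distance at the transition state, in the other three with the longer: the two do not go one way together; in one further pair the barrier differs though that distance does not.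

Now the charge on O5, the oxygen that takes H7 and gives up H5. Computed across the members, in rising order of the charge on O5 at the transition state: the methoxy member, -0.67 e, and the tert-butyl member, -0.67 e, about the same; the chloro member, -0.60 e, and the methoxycarbonyl member, -0.59 e, and the trifluoromethyl member, -0.59 e, about the same.

Does the charge on O5 go along with the barrier?

Among the five members, in three of the five pairs that differ in both, the lower barrier in electronic energy above the separated molecules at ωB97M-V/def2-TZVP//B3LYP-D3(BJ)/ma-def2-SVP (with p functions on hydrogen) in a conductor-like polarizable continuum model of water goes with the less negative charge on O5 at the transition state, in the other two with the more negative: the two do not go one way together; in two further pairs the barrier differs though that charge does not.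

Now the reaction energies: the ring with H7 on N7 on the left, the hydroxy ring on the right, water on both sides. Computed, in rising order of the reaction energy in electronic energy between the separate, relaxed molecules of the two sides at ωB97M-V/def2-TZVP//B3LYP-D3(BJ)/ma-def2-SVP (with p functions on hydrogen) in a conductor-like polarizable continuum model of water: the methoxy member, -1.6 kcal/mol; the chloro member, 1.1 kcal/mol; the trifluoromethyl member, 3.7 kcal/mol, and the tert-butyl member, 3.8 kcal/mol, and the methoxycarbonyl member, 4.3 kcal/mol, about the same.

Does the reaction energy go along with the barrier here?

Among the five members, in every pair that differs in both, the lower barrier in electronic energy above the separated molecules at ωB97M-V/def2-TZVP//B3LYP-D3(BJ)/ma-def2-SVP (with p functions on hydrogen) in a conductor-like polarizable continuum model of water goes with the lower reaction energy between the separate, relaxed molecules of the two sides; in two further pairs the barrier differs though the reaction energy does not.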